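In `C=[C:9]=[CH:1][N:8]=[C:6]=O>>C=[C:9]1[N:8]2[C:6](=O)[CH:1]12`, the bonds to be made are C1-C6 and N8-C9, while C1-C9 drops to a single bond and N8-C6 drops to a single bond. The steps of one class all share one pattern of changing bonds between the same elements; in this step a carbon-carbon bond forms, a carbon-nitrogen bond forms, a carbon-carbon double bond becomes a single bond and a carbon-nitrogen double bond becomes a single bond; the members are steps that start from one molecule, taken from a public data set and computed anew. In the steps of one class the same bonds change and the same ones share an atom; the members have at most 9 non-hydrogen atoms. The reactant is allenyl isocyanate, an open chain of six non-hydrogen atoms with no ring. Its three allene carbons are the terminal methylene carbon, the central atom C9 and C1. C9 bears no hydrogen and is doubly bonded to both of its carbon neighbours. C1 carries one hydrogen and the nitrogen N8 of the isocyanate group. N8 bears no hydrogen and is doubly bonded to C6, and C6 carries the oxygen through a double bond. The product is a bicycle of four ring atoms: one three-membered ring of C1, C6 and N8 and a second of C1, C9 and N8, with the C1-N8 bond shared between them. C6 is now a ring carbonyl carbon, C9 carries an exocyclic methylene group, C1 is bonded to three ring atoms and one hydrogen, and N8 is bonded to three carbons. Barriers from the minimum at the reactant end of the path, in electronic energy, in the gas phase, on geometries optimised at B3LYP-D3(BJ)/def2-SVP. 65.1 kcal/mol at M06-2X/def2-TZVP, 63.8 kcal/mol at ωB97M-V/def2-TZVP: this step's barrier moves by -1.3 kcal/mol between the two. That move has a median of -1.3 kcal/mol in its class (91 steps computed alike) and runs from -2.8 kcal/mol to +0.5 kcal/mol in eight of ten: this step lies inside that span. A median move of -1.3 kcal/mol is less than the scatter around it: the allowance counts for more than the median; for a next step computed alike expect the barrier at ωB97M-V/def2-TZVP within 1.8 kcal/mol of its barrier at M06-2X/def2-TZVP plus the class's median: of the steps counted, eight of ten or more bear that out. Taken as it is, this step's barrier at M06-2X/def2-TZVP misses the one at ωB97M-V/def2-TZVP by 1.3 kcal/mol; adding the median gives 63.8 kcal/mol and leaves 0.0 kcal/mol: within the allowance. This step is one of the 91 steps counted.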